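Take `COC(=O)[c:5]1c(=O)o[cH:7][cH:2][cH:6]1.F[CH:3]=[CH2:9]>>COC(=O)[C@@:5]12C(=O)O[C@@H:7]([CH:2]=[CH:6]1)[CH2:9][C@H:3]2F` and ask which bonds have to be made and broken: C5-C3 and C7-C9 form, and no bond breaks. As drawn, from left to right, this step is a Diels-Alder reaction of a 2-pyrone with an alkene. What is the ring molecule, as you see it drawn? It is a six-membered ring of five carbons and one oxygen, with a carbonyl carbon of the ring between that oxygen and C5. C5 carries the methyl ester group, and C7, bonded to the ring oxygen, carries a hydrogen. Between them run C6 and C2, each with its hydrogen. And the alkene? C3 bears the fluorine and a hydrogen, and C9 is the methylene end. Which atoms meet? C5 meets the fluorine-bearing C3, and C7 meets C9. C5-C6, C2-C7 and C3-C9 each drop to a single bond, and C6-C2 rises to a double bond. What is new in the product? A six-membered carbon ring runs through C5, C3, C9, C7, C2 and C6. C5 now bears four carbons: the ester carbon, the carbonyl carbon of the ring, C6 and C3. C7 now bears the oxygen, a hydrogen, C2 and C9. The geometries come from B3LYP-D3(BJ)/def2-SVP; the barriers, electronic energies in the gas phase, count from the separated molecules. 19.0 kcal/mol at M06-2X/def2-TZVP, 19.2 kcal/mol at ωB97M-V/def2-TZVP: this step's barrier moves by +0.2 kcal/mol between the two. That move has a median of +0.1 kcal/mol in its class (180 steps computed alike) and runs from -0.3 kcal/mol to +0.4 kcal/mol in eight of ten: this step lies inside that span. A small median move, +0.1 kcal/mol: the allowance is what to mind; for a next step computed alike expect the barrier at ωB97M-V/def2-TZVP within 0.4 kcal/mol of its barrier at M06-2X/def2-TZVP plus the class's median: in the class itself that held for eight of ten or more of the steps. This step's own barriers, 19.0 kcal/mol at M06-2X/def2-TZVP and 19.2 kcal/mol at ωB97M-V/def2-TZVP, differ by 0.2 kcal/mol; once the median is added the distance is 0.1 kcal/mol (the sum: 19.1 kcal/mol): within the allowance. None of the 180 steps counted is this step.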